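In `o1[cH:8][cH:3][cH:1][cH:7]1.O=C[CH:6]=[CH2:9]>>O=C[C@@H:6]1[C@@H:7]2O[C@@H:8]([CH:3]=[CH:1]2)[CH2:9]1` two bonds have to be made, C8-C9 and C7-C6, and none has to be broken. C7 and C8 are the two ring carbons next to the oxygen of the five-membered ring. C9 is the methylene end of the other molecule's carbon-carbon double bond, and C6 carries the formyl group. Bonds already there change as well: C8-C3 and C1-C7 each drop to a single bond, C3-C1 rises to a double bond, and C9-C6 drops to a single bond. The step drawn here, read from left to right, is a Diels-Alder reaction.

The saddle point is exo, with the formyl group s-cis to the C9-C6 double bond, and its reacting atoms form a ring of six atoms. It and the minima on both sides were optimised at B3LYP-D3(BJ)/def2-SVP, and every other level here is a single point on those same geometries. Before I quote a barrier for this step, I want two answers. How high is it at the geometry's own level? And how far does the number differ at each of the five other levels?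

Unless something else is named, an energy here is an electronic energy at B3LYP-D3(BJ)/def2-SVP in the gas phase and a barrier is counted from the separated molecules. Take the basis set on its own to begin with: going from B3LYP-D3(BJ)/def2-SVP to B3LYP-D3(BJ)/def2-TZVP//B3LYP-D3(BJ)/def2-SVP, in electronic energy in the gas phase, raises the barrier, counted from the separated molecules, by 3.3 kcal/mol. The next level keeps that basis set and has another functional: going from B3LYP-D3(BJ)/def2-SVP to PBE0-D3(BJ)/def2-TZVP//B3LYP-D3(BJ)/def2-SVP, in electronic energy in the gas phase, lowers the barrier, counted from the separated molecules, by 1.5 kcal/mol. Two levels share a third basis set. For the one, going from B3LYP-D3(BJ)/def2-SVP to M06-2X/6-311+G(d,p)//B3LYP-D3(BJ)/def2-SVP, in electronic energy in the gas phase, raises the barrier, counted from the separated molecules, by 2.1 kcal/mol. For the other, going from B3LYP-D3(BJ)/def2-SVP to ωB97X-D/6-311+G(d,p)//B3LYP-D3(BJ)/def2-SVP, in electronic energy in the gas phase, raises the barrier, counted from the separated molecules, by 4.0 kcal/mol. The remaining level has the geometry's own basis set with another functional: going from B3LYP-D3(BJ)/def2-SVP to ωB97X-D/def2-SVP//B3LYP-D3(BJ)/def2-SVP, in electronic energy in the gas phase, raises the barrier, counted from the separated molecules, by 2.4 kcal/mol.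

Now the barriers themselves, in the same order. The geometry's own level gives a barrier that comes to 15.2 kcal/mol above the separated molecules, in electronic energy at B3LYP-D3(BJ)/def2-SVP in the gas phase. The change of basis set ends at a barrier that comes to 18.5 kcal/mol above the separated molecules, in electronic energy at B3LYP-D3(BJ)/def2-TZVP//B3LYP-D3(BJ)/def2-SVP in the gas phase. The change of functional on that basis set ends at a barrier that comes to 13.7 kcal/mol above the separated molecules, in electronic energy at PBE0-D3(BJ)/def2-TZVP//B3LYP-D3(BJ)/def2-SVP in the gas phase. On the third basis set the calculation has a barrier that comes to 17.3 kcal/mol above the separated molecules, in electronic energy at M06-2X/6-311+G(d,p)//B3LYP-D3(BJ)/def2-SVP in the gas phase. Its partner on that basis set stands at a barrier that comes to 19.2 kcal/mol above the separated molecules, in electronic energy at ωB97X-D/6-311+G(d,p)//B3LYP-D3(BJ)/def2-SVP in the gas phase. The level that shares the geometry's basis set closes the row with a barrier that comes to 17.6 kcal/mol above the separated molecules, in electronic energy at ωB97X-D/def2-SVP//B3LYP-D3(BJ)/def2-SVP in the gas phase.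

What about the reaction energy, from the two starting molecules to the oxygen-bridged product? The geometry's own level has a reaction energy that comes to -7.4 kcal/mol between the separate, relaxed molecules of the two sides, in electronic energy at B3LYP-D3(BJ)/def2-SVP in the gas phase. The change of basis set gives a reaction energy that comes to -3.2 kcal/mol between the separate, relaxed molecules of the two sides, in electronic energy at B3LYP-D3(BJ)/def2-TZVP//B3LYP-D3(BJ)/def2-SVP in the gas phase. The change of functional on that basis set gives a reaction energy that comes to -14.0 kcal/mol between the separate, relaxed molecules of the two sides, in electronic energy at PBE0-D3(BJ)/def2-TZVP//B3LYP-D3(BJ)/def2-SVP in the gas phase. The pair on the third basis set has a reaction energy that comes to -11.5 kcal/mol between the separate, relaxed molecules of the two sides, in electronic energy at M06-2X/6-311+G(d,p)//B3LYP-D3(BJ)/def2-SVP in the gas phase and a reaction energy that comes to -11.8 kcal/mol between the separate, relaxed molecules of the two sides, in electronic energy at ωB97X-D/6-311+G(d,p)//B3LYP-D3(BJ)/def2-SVP in the gas phase. The level that shares the geometry's basis set has a reaction energy that comes to -13.5 kcal/mol between the separate, relaxed molecules of the two sides, in electronic energy at ωB97X-D/def2-SVP//B3LYP-D3(BJ)/def2-SVP in the gas phase.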